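In `FC(F)(F)O/[CH:1]=[CH:7]/[CH2:2][O:5][CH:8]=[CH2:3]>>FC(F)(F)O[C@@H:1]([CH2:3][CH:8]=[O:5])[CH:7]=[CH2:2]` one bond has to be made and one has to be broken: C3-C1 forms and O5-C2 breaks.

Where do these two bonds stand in the reactant? Its backbone is an open chain of six atoms, running C1, C7, C2, O5, C8, C3, with the trifluoromethoxy group on C1. The chain has five bonds. Those at its two ends are double bonds, C7-C1 on one side and C3-C8 on the other, and O5 is an ether oxygen between the methylene carbon C2 and the vinyl carbon C8. So O5-C2 is the middle bond of the chain, and C3-C1 joins its two end atoms.

What has to happen to the other four bonds? C1 and C3 each take on a new partner, so each gives up its double bond: C7-C1 drops to a single bond and C3-C8 drops to a single bond. C2 parts from O5, and C2-C7 rises to a double bond. O5 keeps C8 as its one neighbour, and C8-O5 rises to a double bond.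

What does that leave in the product `[CH2:2]=[CH:7][C@H:1]([CH2:3][CH:8]=[O:5])OC(F)(F)F`? C8 and O5 make up an aldehyde group, joined through the methylene carbon C3 to C1. C7 and C2 make up a vinyl group, also on C1. C1 now carries a hydrogen, the trifluoromethoxy group, C7 and C3, four different substituents, so it is a stereocentre, drawn in one configuration. None of the bonds of the trifluoromethoxy group changes.

What shape do the reacting atoms take on the way? In the optimised saddle point C1, C7, C2, O5, C8 and C3 form a ring of six atoms, a chair.

Each number in a solvent rests on single points at the gas-phase geometries, in electronic energy at B3LYP-D3(BJ)/def2-SVP, and is set against the gas phase; the barrier is counted from the minimum at the reactant end of the path; up to 0.5 kcal/mol counts as about the same. The calculation finds a barrier of 26.5 kcal/mol in the gas phase. The conductor-like model lowers the barrier by 0.5 kcal/mol in acetonitrile and lowers it by 0.3 kcal/mol in toluene: both count as about the same as in the gas phase. SMD lowers the barrier by 0.5 kcal/mol in acetonitrile and lowers it by 0.6 kcal/mol in toluene: the first counts as about the same as in the gas phase. Which of the two continuum models is used, the conductor-like one or SMD, moves the barrier by no more than 0.5 kcal/mol for either solvent.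

The charges are IAO charges. The labelled atoms are, as drawn, the six chain atoms C1, C7, C2, O5, C8 and C3: at them C3-C1 forms, O5-C2 breaks, C8-O5 and C2-C7 rise to double bonds, and C3-C8 and C7-C1 drop to single bonds. Signs aside, the labelled atoms bear 0.28 e more charge at the transition state than at the reactant end of the path. Of every 100 steps computed alike whose labelled atoms bear over 0.10 e more charge, signs aside, at the transition state, acetonitrile in the conductor-like model lowers the barrier in 64, leaves it about the same in 20 and raises it in 16: this step is one of the 20 with about the same barrier; in SMD acetonitrile leaves this step's barrier about the same.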